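I begin with what the forecaster could see: the structures, the bonds that change, the level and the medium. It could see no number of the calculation. Here is the step as drawn: `c1(ccccc1)[C@@H]([C@@H]([C:8](=O)[O-:9])C(F)(F)F)c1ccc(Cn2c(nc3c(C)cc(C)nc23)CC)cc1.[CH3:3][Cl:2]>>CCc1nc2c(nc(C)cc2C)n1Cc1ccc([C@H]([C@@H]([C:8]([O:9][CH3:3])=O)C(F)(F)F)c2ccccc2)cc1.[Cl-:2]`. The change drawn is an SN2 attack on an alkyl halide by a carboxylate.

I read the drawing first. C8 is the carboxylate carbon, and O9 carries the negative charge. The carbon next to C8 bears the trifluoromethyl group. C3 bears three hydrogens and Cl2. One bond forms, O9-C3, and one breaks, C3-Cl2. In the product O9 is bonded to C3, and chloride has left as an anion.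

Now the forecaster's reasoning, as briefly as I can give it. The forecaster pictured O9 reaching C3 from the side opposite Cl2. The forecaster reasoned that the large substrate would stay remote from C3, so only its electronic effect on O9 would matter. It reasoned that the trifluoromethyl group would draw charge out of the carboxylate and make O9 a poorer nucleophile. The forecaster judged carboxylates to be weak, delocalised nucleophiles. It expected the charge to be concentrated on the carboxylate in the reactants and spread over oxygen and chlorine at the saddle point, at a cost in stabilisation. It expected the free-energy barrier to stand slightly above the electronic one, because soft modes should be lost at the saddle point. For the geometry, the forecaster reasoned from the normal length of each bond in finished molecules. It expected both O9-C3 and C3-Cl2 to be stretched past those lengths at the transition state.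

I leave the forecast there and turn to the calculation. Coordinates and energies come from the neural network potential OrbMol v2. Before I name an energy, I fix the convention: the zero is the complex of the two partners, with gas-phase free energy (low modes after Grimme, 298 K, 1 atm), except where stated.

How high is the step? The computation returns a barrier of 15.8 kcal/mol. The blind forecast of 21.0 kcal/mol for the barrier turned out 5.2 kcal/mol too high. One initial conformer lies behind the barrier.

Next, the shape at C3. I find O9-C3-Cl2 at 175° at the saddle.

How far have the bonds changed? I need one definition for that: GFN2-xTB gave both the charges and the Wiberg bond orders. I read O9-C3 with a bond order of 0.32 at the transition state and C3-Cl2 with a bond order of 0.54. Beside them stands C8-O9 with a bond order of 1.40, the bond between O9 and the carboxylate carbon.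

What about the two partners? The substrate has given up charge at the transition state. Opposite it, the chloromethane has taken up charge at the transition state.

Now the lengths, one bond at a time. For O9-C3 my reference is an O9-C3 distance of 1.45 Å at the path's end. Against that stands an O9-C3 distance of 2.02 Å in the transition structure. The guess of 2.00 Å for O9-C3 proved 0.02 Å too short.

Then C3-Cl2. Here my reference is a C3-Cl2 distance of 1.82 Å in the path's first minimum. Against that stands a C3-Cl2 distance of 2.25 Å in the transition state. The forecast of 2.15 Å for C3-Cl2 lay 0.10 Å too short. The potential was built to copy ωB97M-V with def2-TZVPD.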